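Two bonds have to break in `C[C@:9]1(c2ccncc2)[CH:8]=[CH:7][CH2:5][S:1]1(=O)=O>>C/[C:9](c1ccncc1)=[CH:8]\[CH:7]=[CH2:5].O=[S:1]=O`: C9-S1 and C5-S1. No two atoms that start apart end up bonded, so the work of this step is all in letting go of the sulfur and moving double bonds along the carbons.

Start with the starting material. It is a cyclic sulfone, a five-membered ring of S1, C9, C8, C7 and C5, and S1 carries two oxygens outside the ring. C9 has no hydrogen: its four bonds go to S1, C8, a methyl group and a pyridine ring, attached through the carbon opposite the ring nitrogen. C9 is also the one stereocentre as drawn. C8 and C7 hold one hydrogen each and share the one carbon-carbon double bond of the sulfone ring. C5 is a plain methylene between C7 and S1.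

Now count bonds. With C9-S1 and C5-S1 broken, C9 and C5 each have a valence to place, and the chain of four carbons between them takes care of that. C9-C8 rises to a double bond, C7-C5 rises to a double bond, and C8-C7 drops to a single bond. The sulfur part leaves as sulfur dioxide, `O=S=O`, and the carbons leave as the diene `[CH2:5]=[CH:7]/[CH:8]=[C:9](\C)c1ccncc1`. In that diene C9 is a doubly bonded carbon and no stereocentre, and the methyl group stands cis to C7 across C9-C8 as drawn.

How high is the barrier to this ring opening?

No structure was relaxed in a solvent: each number there rests on single points at the gas-phase geometries and is set against the gas phase; energies are electronic, at B3LYP-D3(BJ)/def2-SVP, the barrier counted from the minimum at the reactant end of the path; 0.5 kcal/mol or less counts as about the same.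

For the path from the sulfone to the diene and sulfur dioxide, the calculation finds a barrier of 18.1 kcal/mol in the gas phase.

S1 carries both of its oxygens away with it in this step.

With the conductor-like model, acetonitrile raises the barrier by 1.3 kcal/mol; toluene raises it by 0.8 kcal/mol.

The pyridine ring on C9 is drawn the same on both sides of the arrow.

With SMD, acetonitrile raises the barrier by 1.2 kcal/mol; toluene raises it by 0.5 kcal/mol: the second counts as about the same as in the gas phase.

For each solvent the two continuum models, the conductor-like one and SMD, give barriers within 0.5 kcal/mol of each other.

The methylene C5 keeps its two hydrogens and ends as the terminal carbon of the diene.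

Charges are IAO charges.

The labelled atoms are S1 and the ring carbons C9, C8, C7 and C5 of the drawn sulfone: at them C9-S1 and C5-S1 break, C9-C8 and C7-C5 rise to double bonds, and C8-C7 drops to a single bond.

At the transition state the labelled atoms bear 0.63 e less charge, signs aside, than at the reactant end of the path.

Take 100 steps computed alike whose labelled atoms bear over 0.10 e less charge, signs aside, at the transition state: acetonitrile in the conductor-like model lowers the barrier in 31 of them, leaves it about the same in 36 and raises it in 33; this step is among the 33 with the higher barrier; in SMD acetonitrile raises this step's barrier. B3LYP-D3(BJ)/def2-SVP puts this step's gas-phase barrier too low: on the same geometries ωB97M-V/def2-TZVP gives 32.6 kcal/mol.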